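Let us begin with the bonds to be made and broken in `[CH:7]#[N+:1][CH2-:5].COc1cccc(C[C:6]#[CH:2])c1>>COc1cccc(C[C:6]2=[CH:2][CH:7]=[N:1][CH2:5]2)c1`. C7-C2 forms, C5-C6 forms, and no bond as drawn breaks. On the left, C7 carries one hydrogen and stands on N1, and N1 carries the methylene end C5, with a formal plus charge on N1 and a formal minus charge on C5. On the right of that plus sign, C6 and C2 are the two carbons of the terminal alkyne, with hydrogen on C2 and the methylene group that leads to the methoxy-substituted ring on C6. C2-C6 is drawn as a triple bond in the alkyne and as a double bond in the product, inside a five-membered ring of C6, C2, C7, N1 and C5; N1-C7 likewise drops from a triple bond to a double bond.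

The step drawn here, read from left to right, is a 1,3-dipolar cycloaddition of a nitrile ylide to an alkyne.

We take the saddle point of this step and the minima on both sides as optimised at B3LYP-D3(BJ)/def2-SVP. Every other level on our board is a single point on those geometries. Three questions stand open. How high is the barrier at the geometry's own level? What does a change of basis set, with the same functional, do to that barrier? What does a change of functional, with the same basis set, do to it?

We fix our convention at this point: unless the sentence names something else, read every energy as electronic energy at B3LYP-D3(BJ)/def2-SVP in the gas phase and every barrier as measured from the separated molecules.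

Take the basis set first. Set against B3LYP-D3(BJ)/def2-SVP, B3LYP-D3(BJ)/def2-TZVP//B3LYP-D3(BJ)/def2-SVP raises the barrier, counted from the separated molecules, by 1.6 kcal/mol; both barriers are in electronic energy in the gas phase. Now we turn to the other functional, on the original basis set. Set against B3LYP-D3(BJ)/def2-SVP, ωB97X-D/def2-SVP//B3LYP-D3(BJ)/def2-SVP raises the barrier, counted from the separated molecules, by 2.2 kcal/mol; both barriers are in electronic energy in the gas phase.

With both shifts on the board, we write down the barriers themselves: with the saddle point and the minima on both sides kept as optimised at B3LYP-D3(BJ)/def2-SVP, the barrier in electronic energy above the separated molecules in the gas phase comes to 6.2 kcal/mol at B3LYP-D3(BJ)/def2-SVP, 7.8 kcal/mol at B3LYP-D3(BJ)/def2-TZVP and 8.4 kcal/mol at ωB97X-D/def2-SVP.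

Now the two sides of the reaction as a whole, again level by level. The calculation assigns the step a -93.5 kcal/mol reaction energy between the separate, relaxed molecules of the two sides, in electronic energy at B3LYP-D3(BJ)/def2-SVP in the gas phase. Next comes a -88.1 kcal/mol reaction energy between the separate, relaxed molecules of the two sides, in electronic energy at B3LYP-D3(BJ)/def2-TZVP//B3LYP-D3(BJ)/def2-SVP in the gas phase. The third entry on our board is a -101.1 kcal/mol reaction energy between the separate, relaxed molecules of the two sides, in electronic energy at ωB97X-D/def2-SVP//B3LYP-D3(BJ)/def2-SVP in the gas phase.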